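In `O=[S:8]1(=O)[CH2:9][CH:3]=[CH:6][C@@H:2]1Cc1ccccc1` a five-membered ring holds one sulfur, S8, and four carbons, C9, C3, C6 and C2. S8 carries two oxygens, each drawn with a double bond, and its two ring neighbours are C9 and C2. C9 is a methylene group with two hydrogens. C2 bears one hydrogen and a benzyl group, and it is the one stereocentre of the molecule as drawn. C3 and C6 each bear one hydrogen and share the one double bond of the ring. The two carbons on sulfur are unlike as drawn: C9 has hydrogens alone beside its ring bonds, and C2 has the benzyl group, whose methylene stands between C2 and the phenyl ring.

The step as drawn is `O=[S:8]1(=O)[CH2:9][CH:3]=[CH:6][C@@H:2]1Cc1ccccc1>>O=[S:8]=O.c1ccc(C/[CH:2]=[CH:6]\[CH:3]=[CH2:9])cc1`. One molecule gives two. S8 leaves with both its oxygens as sulfur dioxide, and an open chain of four carbons remains, with the benzyl group on its C2 end. C9-S8 breaks and C2-S8 breaks, so sulfur passes from two carbon neighbours to none. Along the chain, C9-C3 rises to a double bond, C6-C2 rises to a double bond, and C3-C6 drops to a single bond. The one double bond of the ring thus gives way to the two double bonds of a diene. Every carbon-carbon bond of that diene is already present in the ring, and no hydrogen changes its atom. None of the phenyl atoms is labelled. C2 has three neighbours in the product, so the stereocentre is gone. The diene is drawn with the benzyl group and C3 on the same side of the C6-C2 double bond. How high is the barrier to this loss of sulfur dioxide?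

Each number in a solvent rests on single points at the gas-phase geometries, in electronic energy at B3LYP-D3(BJ)/def2-SVP, and is set against the gas phase; the barrier is counted from the minimum at the reactant end of the path; up to 0.5 kcal/mol counts as about the same. The calculation gives this step a barrier of 25.0 kcal/mol in the gas phase. For acetonitrile, the conductor-like model raises the barrier by 1.9 kcal/mol; SMD raises it by 1.6 kcal/mol. For toluene, the conductor-like model raises the barrier by 1.0 kcal/mol; SMD raises it by 0.5 kcal/mol: the second counts as about the same as in the gas phase. In the conductor-like model the barrier comes out 0.9 kcal/mol higher in acetonitrile than in toluene. By charge is meant the IAO charge. The labelled atoms are S8 and the four carbons C9, C3, C6 and C2: C9-S8 and C2-S8 break, C9-C3 and C6-C2 rise to double bonds, and C3-C6 drops to a single bond. The labelled atoms bear 0.63 e less charge, whatever its sign, at the transition state than at the reactant end of the path. In every 100 steps computed alike whose labelled atoms bear over 0.10 e less charge, signs aside, at the transition state, acetonitrile in the conductor-like model lowers the barrier in 30, raises it in 35 and leaves it about the same in 35: this step belongs to the 35 with the higher barrier; in SMD acetonitrile raises this step's barrier. With the geometries unchanged, a better level, ωB97M-V/def2-TZVP, gives this step a gas-phase barrier of 38.2 kcal/mol.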